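Groups at the reacting atoms, read off the drawing, for my own later use: `COc1cccc(/[C:8]([CH:1]=[CH2:2])=[CH:3]/[CH:5]=[C:9]=O)c1>>COc1cccc([C:8]2=[CH:1][CH2:2][C:9](=O)[CH:5]=[CH:3]2)c1`.

The step drawn here, read from left to right, is a six-electron ring closure of a dienylketene to a cyclohexa-2,4-dienone.

On the left, C8 carries a phenyl ring with a methoxy group meta to the attachment point, a vinyl group made of C1 and C2, and a double bond to C3. Across the C3-C8 double bond, C1 and C5 stand cis, as drawn. C2 is the open end of the vinyl group, a methylene end with two hydrogens, and C1 holds one hydrogen. C3 holds one hydrogen and is joined to C5, which also holds one hydrogen and belongs to the ketene unit. C9 is the ketene's other carbon: it has no hydrogen, just its double bond to C5 and its double bond to oxygen. The left side is an open chain, conjugated from C2 all the way to the ketene oxygen. On the right stands a ring ketone, an isomer of that chain, with six ring atoms: C9, C5, C3, C8, C1 and C2. C9 is now the carbonyl carbon, C2 is a ring methylene between C9 and C1, and the phenyl ring sits on C8. C9-C2 is the one bond that forms, and it closes the ring; no bond breaks. Along the chain, C1-C2 drops to a single bond, C8-C1 rises to a double bond, C3-C8 drops to a single bond, C5-C3 rises to a double bond, and C9-C5 drops to a single bond.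

By reaction energy is meant the difference between the minima at the two ends of the path; the geometries come from B3LYP-D3(BJ)/def2-SVP and stay the same at both levels; the energies are electronic, in the gas phase.

The reaction energy of this step is -28.5 kcal/mol at B3LYP-D3(BJ)/def2-SVP, -26.3 kcal/mol at B3LYP-D3(BJ)/def2-TZVP; that is a shift of +2.2 kcal/mol.

Among the 67 steps counted for this class, shifts run from +2.2 kcal/mol to +3.1 kcal/mol in eight cases of ten, with a median of +2.7 kcal/mol; this step, one of those counted, lies at the lower end of that span.

For a further step in this class, the estimate of the reaction energy at B3LYP-D3(BJ)/def2-TZVP is the value at B3LYP-D3(BJ)/def2-SVP plus 2.7 kcal/mol, with a margin of 0.5 kcal/mol (how far that span reaches from its median); the margin is on the shift between the two levels alone, not on how accurate either level is.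

Worked on this step, -28.5 kcal/mol plus 2.7 kcal/mol makes -25.8 kcal/mol; at B3LYP-D3(BJ)/def2-TZVP the calculation gives -26.3 kcal/mol; the two values lie 0.5 kcal/mol apart, inside the margin.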